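`C/[CH:6]=[N+:5](/C)[O-:3].C[C:4](C)=[CH:8]C(F)F`

Two bonds have to be made, C6-C4 and O3-C8, and the reaction that makes them is `C/[CH:6]=[N+:5](/C)[O-:3].C[C:4](C)=[CH:8]C(F)F>>C[C@@H:6]1[N:5](C)[O:3][C@@H:8](C(F)F)[C:4]1(C)C`. None has to be broken outright in the drawing. C6-N5 drops to a single bond, and C4-C8 drops to a single bond. The step drawn here, read from left to right, is a 1,3-dipolar cycloaddition of a nitrone to an alkene.

The nitrone `C/[CH:6]=[N+:5](/C)[O-:3]` supplies three ring atoms in a row: C6, N5 and O3. C6 carries a methyl group and a hydrogen, N5 carries a methyl group and the positive formal charge, and O3 carries the negative formal charge. The alkene `C[C:4](C)=[CH:8]C(F)F` supplies C4 and C8. C4 carries two methyl groups, and C8 carries a hydrogen and the difluoromethyl group. The new bonds join C6 to the carbon with the two methyl groups and O3 to the carbon with the difluoromethyl group. The product `C[C@@H:6]1[N:5](C)[O:3][C@@H:8](C(F)F)[C:4]1(C)C` has a ring of five atoms, running C6, N5, O3, C8, C4 and back to C6. In that ring C4 holds both of its methyl groups and no hydrogen. The transition state has the reacting atoms in a ring of five atoms as well, and with the difluoromethyl group as the reference it is endo.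

Energies enter from here on: what follows is electronic energy at B3LYP-D3(BJ)/def2-SVP in the gas phase, with each barrier counted from the complex of the two partners, wherever nothing else is named. For the changing bonds, bond orders are Wiberg bond orders in the IAO basis. At a point on the way up, how far does C6 stand from C4, and O3 from C8? Once 25% of the stretch of the path in which the bonds change lies behind, the electronic energy at B3LYP-D3(BJ)/def2-SVP in the gas phase has come to 15.7 kcal/mol above the complex of the two partners; C6-C4 measures 2.50 Å (bond order 0.13), O3-C8 measures 2.33 Å (0.13).

Where on the path does the transition state lie? The transition state comes at 52% of the stretch of the path in which the bonds change.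

How far have the two forming bonds changed at that saddle point? The two forming bonds have made 41% of their change in bond order at the transition state, on average: by that measure (under 40% early, over 60% late) it is central; where it lies on the way, in per cent of the stretch, is another measure.

How high does the path reach there? The computed path has a 21.6 kcal/mol barrier in electronic energy above the complex of the two partners at B3LYP-D3(BJ)/def2-SVP in the gas phase. Beside it stands a 25.8 kcal/mol barrier in electronic energy above the complex of the two partners at ωB97M-V/def2-TZVP//B3LYP-D3(BJ)/def2-SVP in the gas phase.

Along the path the bonds change in one stage. Beyond the transition state, how do C6-C4 and O3-C8 stand? Once 73% of the stretch of the path in which the bonds change lies behind, the electronic energy at B3LYP-D3(BJ)/def2-SVP in the gas phase has come to 14.6 kcal/mol above the complex of the two partners; C6-C4 measures 1.87 Å (bond order 0.73), O3-C8 measures 1.87 Å (0.63).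

From the point at 73% of that stretch the energy has 29.2 kcal/mol yet to fall to the minimum at the product end of the path. Overall, the calculation finds a reaction energy that comes to -14.6 kcal/mol in electronic energy between the minima at the two ends of the path at B3LYP-D3(BJ)/def2-SVP in the gas phase.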